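`C1CCC(/[CH:8]=[CH:3]\[CH2:7][O:1][C:5]#[N:6])C1>>C1CCC([C@@H:8]([N:6]=[C:5]=[O:1])[CH:3]=[CH2:7])C1`

`O=C(C(F)(F)F)/[CH:8]=[CH:3]\[CH2:7][O:1][C:5]#[N:6]>>O=C(C(F)(F)F)[C@@H:8]([N:6]=[C:5]=[O:1])[CH:3]=[CH2:7]`

The two reactions shown share their class: either one, taken from left to right as drawn, is a [3,3]-sigmatropic rearrangement of an allylic cyanate or thiocyanate to an isocyanate or isothiocyanate.

One group separates the two structures: the cyclopentyl member carries a ring of five carbons on C8, and the trifluoroacetyl member carries a trifluoroacetyl group, joined through its carbonyl carbon, on that same atom. On the left-hand side of each reaction stands an allylic cyanate. The cyano group sits on O1, O1 on the methylene carbon C7, and C7 on C3, which is double-bonded to C8. On the right-hand side of each reaction stands an isocyanate: N6 sits on C8, C5 lies between N6 and O1, and C3 and C7 make up a vinyl group on C8. The changes are the same in both members. N6-C8 forms as a new bond, and O1-C7 breaks. C3-C8 drops to a single bond, while C7-C3 rises to a double bond. C5-O1 rises to a double bond as well, and N6-C5, triple on the left, is double on the right. The changed group stands directly on a reacting atom on both sides. On the left, its neighbour C8 is a double-bonded carbon; on the right, C8 holds the group, N6 and C3.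

The reaction energies compared come from the single level B3LYP-D3(BJ)/def2-SVP, for the gas phase; both reaction energies are defined alike: the difference between the reactant and the product, each at its lowest located minimum, with the left-hand side subtracted; the same structures, optimised at B3LYP-D3(BJ)/def2-SVP, are used for both kinds of energy, and the harmonic frequencies come from that level; lower means further towards the negative; at 1.0 kcal/mol or less apart, two reaction energies are too close to call; a molecule's zero-point-corrected energy takes in, beside the electronic energy, the energy that its harmonic vibrations keep at absolute zero.

The cyclopentyl member has a reaction energy of -30.2 kcal/mol in electronic energy, the trifluoroacetyl member one of -27.4 kcal/mol; the two differ by 2.8 kcal/mol, with the cyclopentyl member the lower.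

The cyclopentyl member's reaction energy in the zero-point-corrected energy amounts to -30.1 kcal/mol, the trifluoroacetyl member's to -27.4 kcal/mol: the cyclopentyl member is lower in reaction energy by 2.7 kcal/mol.

Run the trifluoroacetyl member's reaction forwards and the cyclopentyl member's backwards, on paper: the energy of that exchange is the trifluoroacetyl member's reaction energy less the cyclopentyl member's.

The step from electronic energy to the zero-point-corrected energy changes the reaction energy of the cyclopentyl member by +0.1 kcal/mol and that of the trifluoroacetyl member by 0.0 kcal/mol; the difference between the two changes by 0.1 kcal/mol, from +2.8 kcal/mol to +2.7 kcal/mol.

The count for this class covers 211 pairs built from 154 reactions: 0.2 kcal/mol is the median size of a difference's change, 0.4 kcal/mol that of a reaction energy's shift; in eight pairs out of ten the change is 0.4 kcal/mol or less; 152 pairs can be ranked in electronic energy, and in the zero-point-corrected energy the ranking is unchanged in 149, reversed in none and lost, as too close, in 3; this pair is one of the pairs counted for the class.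

If a further pair from the class is to be judged, the difference in electronic energy serves as the estimate in the zero-point-corrected energy, to within 0.4 kcal/mol eight times out of ten; the ranking is kept in 149 of 152 ranked pairs; one reaction energy alone shifts by 0.4 kcal/mol in the median, at least double the 0.2 kcal/mol of a difference; what is measured is the change of the kind of energy, not the error of the harmonic treatment.

In this pair the difference changes by 0.1 kcal/mol, within the rule's 0.4 kcal/mol; the ranking is the same both times: the cyclopentyl member lies lower in electronic energy and in the zero-point-corrected energy.

How often such an estimate holds was counted on some computed cases of the class; for further cases it may hold less often.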